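Three bonds to settle in `O=[N+]([O-])c1cccc(C[C:9]#[CH:7])c1.C[B:8](Cl)[Cl:1]>>C[B:8](Cl)/[C:9](Cc1cccc([N+](=O)[O-])c1)=[CH:7]\[Cl:1]`: C9-B8 has to form, C7-Cl1 has to form, B8-Cl1 has to break. I read the atoms off one by one. C9 is the inner alkyne carbon, and it carries the methylene group tied to the benzene ring. C7 is the terminal alkyne carbon, and it keeps its hydrogen. B8 starts with a methyl group and two chlorines. It ends with the methyl group, one chlorine and C9. Cl1 is the chlorine that ends up on C7. The product draws C9 and C7 joined by a double bond. The benzene ring and its nitro group stay as drawn. The step drawn here, read from left to right, is a haloboration of an alkyne, boron and the halogen adding to one side over four centres.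

Now I fix the ground under the numbers. The saddle point and the minima on both sides were optimised at B3LYP-D3(BJ)/def2-SVP. Every other level I use is a single point on those geometries. Two questions are open. How high is the saddle point above the two separated molecules? How far does that number differ from level to level? Energies are given in electronic energy at B3LYP-D3(BJ)/def2-SVP in the gas phase and a barrier is counted from the separated molecules, unless something else is named.

I begin at the geometry's own level. The calculation finds a barrier that comes to 15.5 kcal/mol above the separated molecules, in electronic energy at B3LYP-D3(BJ)/def2-SVP in the gas phase. For the two sides of the equation I have a -19.7 kcal/mol reaction energy between the separate, relaxed molecules of the two sides, in electronic energy at B3LYP-D3(BJ)/def2-SVP in the gas phase.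

Two single-point levels remain. They share a functional and differ in basis set. I take M06-2X/6-31G(d), then M06-2X/6-311+G(d,p).

I start with the saddle point again. Here I get a barrier that comes to 18.6 kcal/mol above the separated molecules, in electronic energy at M06-2X/6-31G(d)//B3LYP-D3(BJ)/def2-SVP in the gas phase. The two sides of the equation come out with a -19.0 kcal/mol reaction energy between the separate, relaxed molecules of the two sides, in electronic energy at M06-2X/6-31G(d)//B3LYP-D3(BJ)/def2-SVP in the gas phase. What is the shift against the geometry's own level? Going from B3LYP-D3(BJ)/def2-SVP to M06-2X/6-31G(d)//B3LYP-D3(BJ)/def2-SVP, in electronic energy in the gas phase, raises the barrier, counted from the separated molecules, by 3.1 kcal/mol.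

Now the last level, with the same two quantities in the same order. The saddle point stands at a barrier that comes to 20.2 kcal/mol above the separated molecules, in electronic energy at M06-2X/6-311+G(d,p)//B3LYP-D3(BJ)/def2-SVP in the gas phase. For the two sides I note a -15.2 kcal/mol reaction energy between the separate, relaxed molecules of the two sides, in electronic energy at M06-2X/6-311+G(d,p)//B3LYP-D3(BJ)/def2-SVP in the gas phase. I ask for the shift once more. Going from B3LYP-D3(BJ)/def2-SVP to M06-2X/6-311+G(d,p)//B3LYP-D3(BJ)/def2-SVP, in electronic energy in the gas phase, raises the barrier, counted from the separated molecules, by 4.7 kcal/mol.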